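Which bonds form and which break in each reaction? `O=[CH:12][O:10][CH2:5][CH2:11][CH3:8]>>[CH2:8]=[CH2:11].[O:10]=[CH2:5].O=[CH2:12]` is the first reaction and `C[C:1](=O)[O:2][C@@H:13](C)[C@H:9](N)O>>C[CH:13]=[O:2].C[C:1](=O)[C@H:9](N)O` is the second.

I take the first reaction now. Its reactant is propyl formate. The formyl carbon is C12, and it carries a hydrogen and a carbonyl oxygen. O10 is the ester oxygen. From O10 the propyl chain runs through C5 and C11 to C8. C8 is the methyl carbon at the end of the chain, and H8 is one of its hydrogens. The other hydrogens sit on C12, C5, C11 and C8, all of them on carbon.

One bond forms here: C12-H8. Three bonds break: C8-H8, C11-C5 and O10-C12. I recount them against the drawing and keep the list. C8-C11 rises to a double bond. C5-O10 rises to a double bond. So the chain is cut between C5 and C11, and the ester is cut between O10 and C12.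

Now the pieces. C8 and C11 end up in ethene. C5 and O10 end up in formaldehyde. C12 and H8 end up in formaldehyde too, with the old carbonyl oxygen still on C12. H8 has gone from the methyl end to the formyl carbon, and that carbon now carries two hydrogens. No ester group is left on the right of the arrow. At the transition state the reacting atoms form a ring of six: H8, C8, C11, C5, O10 and C12. I walk round that loop once. Each neighbouring pair in it is a bond on my list. I fix that and move on.

The second reaction is next. Its reactant is an acetate ester. C1 is the acetyl carbonyl carbon, with a methyl group and a carbonyl oxygen. O2 is the ester oxygen. O2 sits on C13, and C13 bears a methyl group and a hydrogen. C13 is joined to C9, and C9 carries an amino group, a hydroxyl group and a hydrogen.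

One bond forms here: C9-C1. Two bonds break: C9-C13 and C1-O2. C13-O2 rises to a double bond. C9 moves from C13 over to C1, and it takes its amino group, its hydroxyl group and its hydrogen along. O2 stays on C13. That pair, with the methyl group on C13, ends as acetaldehyde. C1 ends as a ketone carbon, bonded to its methyl group, its carbonyl oxygen and C9. The ester group is gone here as well. The reacting atoms at the transition state form a ring of four: C1, O2, C13 and C9. Hydrogens sit on the two methyl groups, on C13 and C9, on the nitrogen and on the hydroxyl oxygen. I mark them and leave them where they are.

I hold the two drawings side by side. Both reactants are esters, and neither holds a ring as drawn. Both reactions end with an aldehyde that carries the old ester oxygen. In both, the acyl carbon gives up the ester oxygen and gains a new partner. The first reaction hands that carbon a hydrogen, and the second reaction hands it a carbon. The first reaction also opens the propyl chain and sets ethene free. The second reaction carries its amino and hydroxyl groups through untouched. The acid parts differ too: a formate in one drawing, an acetate in the other. The ring of six belongs to the first reaction and the ring of four to the second.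

For the pair as a whole, in the first reaction a hydrogen is among the atoms whose bonds form or break, in the second reaction none is; both start from one molecule and end as more than one; the two are paired because their electronic barriers lie within 5.0 kcal/mol, their heavy atoms within three, they share no molecule and are not of one class. The propyl formate and the acetate ester are the two structures I carry forward.

All barriers here stand at ωB97M-V/def2-TZVP on geometries from B3LYP-D3(BJ)/def2-SVP in the gas phase; each barrier is counted from the minimum at the reactant end of the path. A frequency calculation at B3LYP-D3(BJ)/def2-SVP gives the zero-point and thermal terms; the temperature is 298.15 K.

The barrier of the first reaction, kind by kind, in kcal/mol: 98.0 (electronic energy), 93.0 (with zero-point energy), 92.9 (enthalpy), 93.5 (free energy, harmonic, 1 atm), 93.2 (free energy, low modes after Grimme, 1 M). For the second reaction, in kcal/mol: 97.2 in electronic energy, 93.9 with zero-point energy, 93.8 as an enthalpy, 94.7 as a free energy (harmonic, 1 atm), 94.2 as a free energy (low modes after Grimme, 1 M).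

From 1 atm to 1 M neither free-energy barrier moves: in each reaction one species becomes one saddle point. Apart from the standard state, the last step moves the first reaction's barrier by about -0.4 and the second's by about -0.5 kcal/mol: the low modes' treatment after Grimme.

The two barriers lie within 1.0 kcal/mol of each other at both ends of the series, in electronic energy and in free energy (low modes after Grimme, 1 M). Zero-point energy gives -1.7, the step to enthalpy 0.0, the step to free energy -0.3 and the last step +0.2 kcal/mol to the first reaction's barrier less the second's: in sum -1.8 kcal/mol, from +0.8 kcal/mol in electronic energy to -1.0 kcal/mol in free energy (low modes after Grimme, 1 M); a plus raises the first reaction's barrier against the second's. Of the four steps zero-point energy moves the gap most; that step leads in 81 of every 100 pairs of this kind (a hydrogen at the changing bonds in one reaction alone; both from one molecule to more than one) chosen as this one is, computed alike, in which one step leads at all. Zero-point energy shifts the first reaction's barrier by -5.0 and the second reaction's by -3.3 kcal/mol; the lower of the two steps is the first reaction's.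

C8-H8 sits at the methyl end of the propyl chain, on the carbon joined to C11.

As drawn, the first reaction starts with eight bonds to hydrogen, the second with eleven. The first reaction has eight modes above 2,500 cm-1 in the reactant and seven at the saddle point; the second has eleven and eleven; in both the first count equals the number of bonds to hydrogen atoms; C8-H8, the one bond to hydrogen that breaks in the first reaction, stands beside one such mode that is missing at its saddle point; the second reaction has no bond to hydrogen that breaks and keeps every such mode. The first reaction's zero-point step has -3.9 from the modes above 2,500 cm-1 and -1.1 kcal/mol from all other modes together, the second's -0.5 and -2.8 kcal/mol: the part of the modes above 2,500 cm-1 is the lower in the first reaction. As in 82 of 100 pairs of this kind, the reaction with a hydrogen among the atoms whose bonds form or break has the lower zero-point step; this share is counted over all pairs of the kind, and asks only which zero-point step is the lower. The modes above 2,500 cm-1 are the stretches of the bonds to hydrogen; in the first reaction the hydrogen whose bond breaks has no such stretch at the saddle point, and that stretch's zero-point energy comes off the barrier; all other modes together close again 1.7 kcal/mol of the gap of 3.4 kcal/mol that the modes above 2,500 cm-1 put between the two zero-point steps.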